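The forecaster had the drawing in front of it: the structures, the bonds that change, the level and the medium, and nothing more. It saw no energy, no distance and no bond order from the calculation. This is the scheme it had to go on: `CC(C)O[c:5]1[cH:4][cH:13][c:6]([O:8][CH2:2][CH:12]=[CH2:7])[cH:9][cH:10]1>>CC(C)O[C:5]1=[CH:4][C@H:13]([CH2:7][CH:12]=[CH2:2])[C:6](=[O:8])[CH:9]=[CH:10]1`. As drawn, from left to right, this step is a Claisen-type [3,3]-sigmatropic rearrangement of an allyl vinyl or allyl aryl ether, sulfide or amine.

Read the drawing as you would read any scheme on a whiteboard. The left side is a six-membered benzene ring with two oxygen substituents opposite each other. C5 carries the isopropoxy group, and C6 carries O8, which holds the allyl chain C2, C12, C7. On the right, C2 has let go of O8. C7, the far end of the chain, is now tied to C13, the ring carbon next to C6. C13-C7 forms and O8-C2 breaks. C6-O8 rises to a double bond, and that is the ketone of the product. In the chain, C2-C12 rises to a double bond and C12-C7 drops to a single bond, which puts the chain's double bond at its other end. In the ring, C13 is now tetrahedral and bears a hydrogen and the allyl group. C13-C6 and C13-C4 drop to single bonds, while C4-C5 and C10-C9 rise to double bonds. What was a benzene ring is now a ketone ring with two separate double bonds.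

From these structures the forecaster reasoned toward a barrier. It thought that making and breaking these two bonds would cost energy by itself. The forecaster reasoned that the ring would have to give up its aromatic stabilisation on the way to the ketone, and it expected that loss to push the barrier up. The forecaster expected the isopropoxy group on C5 to ease the barrier slightly and to leave the character of the step unchanged. It concluded with a single figure for the barrier. A stretched O8-C2 was expected at the transition state, and C13-C7 was expected to be somewhat longer than that. The forecaster concluded that the transition state would be central.

Now for the calculation. What follows is electronic energy at ωB97M-V/def2-TZVP on geometries from B3LYP-D3(BJ)/def2-SVP in the gas phase wherever nothing else is named, with each barrier counted from the reactant at its lowest located minimum. The price of getting over the top comes out as a 38.9 kcal/mol barrier in electronic energy above the reactant at its lowest located minimum at ωB97M-V/def2-TZVP//B3LYP-D3(BJ)/def2-SVP in the gas phase. The blind forecast of 32.0 kcal/mol for the barrier in electronic energy above the reactant at its lowest located minimum at ωB97M-V/def2-TZVP//B3LYP-D3(BJ)/def2-SVP in the gas phase lies 6.9 kcal/mol under the calculated value. The step as a whole comes with a reaction energy of 6.1 kcal/mol in electronic energy between the separate, relaxed molecules of the two sides at ωB97M-V/def2-TZVP//B3LYP-D3(BJ)/def2-SVP in the gas phase.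

Next comes the structure at the top. Six of the labelled atoms, O8, C2, C12, C7, C13 and C6, form a ring there, and its shape is a chair. Take the bond that breaks: the path sets out with an O8-C2 distance of 1.42 Å at the reactant end of the path and reaches an O8-C2 distance of 2.13 Å at the transition state. The forecast of 2.02 Å for O8-C2 is 0.11 Å shorter than the calculated value and counts as a hit. The bond that forms can be read from the other end of the path, which has a C13-C7 distance of 1.56 Å at the product end of the path, back to a C13-C7 distance of 2.22 Å at the transition state. The forecast of 2.20 Å for C13-C7 is 0.02 Å shorter than the calculated value and counts as a hit.

For the electrons, the charges are IAO charges and the bond orders are of Wiberg's kind, in the IAO basis, at B3LYP-D3(BJ)/def2-SVP. The transition state has a single imaginary frequency of 368i cm-1, and the path has a single stage. C13-C7 makes up 50% of the stretching of the two forming and breaking bonds in the imaginary mode, and O8-C2 makes up 50% of the stretching of the two forming and breaking bonds in the imaginary mode. The two bonds in question carry a bond order of 0.29 for O8-C2 at the transition state and a bond order of 0.36 for C13-C7. Along the chain and at the oxygen, the same structure has a bond order of 1.45 for C6-O8, a bond order of 1.51 for C2-C12 and a bond order of 1.43 for C12-C7. Around the carbon that takes on the chain, the ring has a bond order of 1.18 for C13-C6 and a bond order of 1.26 for C13-C4. Across the ring stand a bond order of 1.49 for C4-C5 and a bond order of 1.63 for C10-C9. The oxygen of the breaking bond appears as O8 with a charge of -0.34 e at the reactant end of the path and as O8 with a charge of -0.45 e at the transition state. Its partner appears as C2 with a charge of -0.04 e at the reactant end of the path and as C2 with a charge of -0.16 e at the transition state.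

How far along is each bond? O8-C2 stands at 70% of its change in bond order, and C13-C7 stands at 38% of its change in bond order. O8-C2 is further along than C13-C7 at the transition state. On average the two forming and breaking bonds stand at 54% of their change in bond order at the transition state, with a synchronicity of 0.70 at the transition state. The blind forecast that the transition state would be central holds: the saddle point is central.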